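Read from `COC[CH2:2][S:1][S@:3](C)=[O:6]>>COC[CH:2]=[S:1].C[S:3][OH:6]`, the bond to make is H2-O6 and the bonds to break are H2-C2 and S1-S3. The step drawn here, read from left to right, is a syn elimination of a thiosulfinate over five centres, giving a thiocarbonyl compound and a sulfenic acid. On the left stands one molecule, the thiosulfinate `COC[CH2:2][S:1][S@:3](C)=[O:6]`, in which S1 and S3 are joined directly and O6 is drawn double-bonded to S3. On the right stand two molecules, the thiocarbonyl compound `COC[CH:2]=[S:1]` and the sulfenic acid `C[S:3][OH:6]`. H2 is one of the two hydrogens on the methylene carbon C2 in the thiosulfinate, and on the product side it is the hydroxyl hydrogen on O6. C2-S1 rises to a double bond, and S3-O6 drops to a single bond. C2 carries a methoxymethyl group, and S3 carries a methyl group. The drawing marks S3 as a stereocentre in the thiosulfinate; in the sulfenic acid, S3 has two neighbours and is no stereocentre. Both reaction energies are taken between the separate, relaxed molecules of the two sides, the reactant side's energy being taken off the product side's; the level is B3LYP-D3(BJ)/def2-SVP in the gas phase, for geometries and harmonic frequencies too; throughout this class one molecule becomes two; 298.15 K, every species an ideal gas at 1 atm. In electronic energy the reaction energy is 21.8 kcal/mol, in free energy 5.5 kcal/mol: this step's correction comes to -16.3 kcal/mol. The entropy term alone comes to -14.1 kcal/mol: two molecules move and turn freely where one did, and what was vibration is now free motion; the rest of the correction, -2.2 kcal/mol, is zero-point energy and thermal enthalpy. Taking every class together, over 8,144 computed steps in which one molecule becomes two, none larger than 24 non-hydrogen atoms, the middle one of the corrections is -15.1 kcal/mol; four in five stay between -17.1 kcal/mol and -13.3 kcal/mol; where no class is known, take 15.1 kcal/mol off the electronic reaction energy and keep a margin of 2.0 kcal/mol. That margin comes from the steps counted, most of which lose a small molecule, and does not hold for every class: many steps that split a molecule take off about 18 kcal/mol. Counting this class alone, 83 steps give a median correction of -14.2 kcal/mol, four in five between -15.4 kcal/mol and -13.5 kcal/mol; this step lies under that range. For a further step of the class: take 14.2 kcal/mol off its electronic reaction energy to obtain the one in free energy; margin 1.2 kcal/mol, as far as that range reaches from the median; what the margin covers is the correction's spread, not the error of a reaction energy. For this step the coarser estimate is 6.7 kcal/mol, the computed value 5.5 kcal/mol: 1.2 kcal/mol away, inside the coarser rule's margin of 2.0 kcal/mol. By the class's median, 21.8 kcal/mol less 14.2 kcal/mol, the estimate for this step is 7.6 kcal/mol: a gap of 2.1 kcal/mol to the computed 5.5 kcal/mol, outside the class's margin of 1.2 kcal/mol; here the coarser rule comes nearer.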